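`C[C:9]1(C)[C:5](Br)=[CH:3][CH2:7][S:6]1(=O)=O`

Two methyl groups sit on C9 and a bromine on C5, its neighbour in the ring. C3, next along, carries one hydrogen, and C7 is a methylene group. S6 closes the ring between C7 and C9 and carries two oxygens. C5 and C3 are the two carbons of the ring double bond, and C9 and C7 flank them. The ring of the reactant has five members. As drawn, the reaction is `C[C:9]1(C)[C:5](Br)=[CH:3][CH2:7][S:6]1(=O)=O>>C[C:9](C)=[C:5](Br)[CH:3]=[CH2:7].O=[S:6]=O`. As drawn, from left to right, this step is a cheletropic loss of sulfur dioxide from a 3-sulfolene to a diene.

C9-S6 and C7-S6 break, and S6 departs with both its oxygens as sulfur dioxide. C9-C5 rises to a double bond, C3-C7 rises to a double bond, and C5-C3 drops to a single bond. The two carbons that part from S6 differ as drawn: C9 carries two methyl groups and no hydrogen, C7 carries two hydrogens. The bromine stays on C5 and the methyl groups stay on C9, in an open chain of four carbons: C9, C5, C3 and C7.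

What stands open is where on the path the transition state lies, how high the barrier is, and what energy separates the two ends of the path.

What follows is electronic energy at B3LYP-D3(BJ)/def2-SVP in the gas phase, with each barrier counted from the minimum at the reactant end of the path, wherever nothing else is named. Bond orders are Wiberg bond orders in the IAO basis. The path runs in one stage. At S6, with its bonds to C9 and C7, once 26% of the stretch of the path in which the bonds change lies behind, the electronic energy at B3LYP-D3(BJ)/def2-SVP in the gas phase has come to 17.5 kcal/mol above the minimum at the reactant end of the path; C9-S6 measures 2.08 Å (bond order 0.54), C7-S6 measures 2.15 Å (0.52).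

Where does the transition state lie on this stretch? The transition state is reached at 46% of the stretch of the path in which the bonds change. How high does it stand? The calculation finds a barrier of 22.9 kcal/mol in electronic energy above the minimum at the reactant end of the path at B3LYP-D3(BJ)/def2-SVP in the gas phase. Beside that barrier stands a barrier of 37.1 kcal/mol in electronic energy above the minimum at the reactant end of the path at ωB97M-V/def2-TZVP//B3LYP-D3(BJ)/def2-SVP in the gas phase. And how far have the bond changes come at this saddle point? Judged by how far the bond changes have come at the transition state, 57% on average (under 40% early, over 60% late), the transition state is central; the per cent of the stretch says where it lies on the way, which is another measure.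

C9 and C7 are again the atoms to look at, each in its bond to S6. Once 50% of the stretch of the path in which the bonds change lies behind, the electronic energy at B3LYP-D3(BJ)/def2-SVP in the gas phase has come to 22.7 kcal/mol above the minimum at the reactant end of the path; C9-S6 measures 2.31 Å (bond order 0.31), C7-S6 measures 2.48 Å (0.24). The point at 50% of that stretch is not the path's end: its energy stands 22.3 kcal/mol above the minimum at the product end of the path. The step comes out with a 0.4 kcal/mol reaction energy in electronic energy between the minima at the two ends of the path at B3LYP-D3(BJ)/def2-SVP in the gas phase. On the same geometries the more reliable ωB97M-V/def2-TZVP gives this step a reaction energy of +12.9 kcal/mol.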